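`C=C[N:6]=[N+:3]=[N-:5].C[C:4]1=[C:9](C)C(=O)OC1=O>>C=C[N:6]1[N:3]=[N:5][C@:9]2(C)C(=O)OC(=O)[C@:4]12C`

`C[N:6]=[N+:3]=[N-:5].C[C:4]1=[C:9](C)C(=O)OC1=O>>C[N:6]1[N:3]=[N:5][C@:9]2(C)C(=O)OC(=O)[C@:4]12C`

Taken from left to right as drawn, the one reaction is a 1,3-dipolar cycloaddition of an azide to an alkene and so is the other.

The two drawings differ in one group, the one on N6: a vinyl group in the vinyl member, a methyl group in the methyl member. On the left-hand side of each reaction stand two molecules. One is the azide, a chain of three nitrogens, N6, N3 and N5, with a formal plus charge on N3 and a formal minus charge on N5. The other, the same in both members, is a five-membered cyclic anhydride whose alkene carbons, C4 and C9, each carry a methyl group. On the right-hand side of each reaction stands a single molecule. Two bonds are there that the left-hand side does not have: N6-C4 forms and N5-C9 forms. They close a ring of five atoms, N6, N3, N5, C9 and C4, fused to the anhydride ring along C4-C9. C4-C9 drops to a single bond. N6-N3 drops to a single bond. The formal charges on N3 and N5 are gone. The changed group sits directly on N6, an atom whose bonds change: on the left-hand side at the end of the azide chain, on the right-hand side on a ring nitrogen bonded to C4.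

The four reaction energies are electronic energies, computed for the gas phase; lower means more negative or less positive, and a lower member is named only where the two differ by more than 1.0 kcal/mol; structures are not part of the comparison: reactants and products are those optimised at B3LYP-D3(BJ)/def2-SVP for both levels; a reaction energy is, for both members, the difference between the separate, relaxed molecules of the two sides, left-hand side subtracted from right-hand side.

At B3LYP-D3(BJ)/def2-SVP the reaction energy of the vinyl member is -19.1 kcal/mol and that of the methyl member -20.1 kcal/mol; neither is named as the lower, since 1.0 kcal/mol is too close to call.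

The vinyl member has a reaction energy of -22.0 kcal/mol at ωB97M-V/def2-TZVP, the methyl member one of -23.3 kcal/mol, so that the methyl member lies 1.3 kcal/mol lower.

The difference, the methyl member's reaction energy less the vinyl member's, is itself a reaction energy: that of a formal exchange, the methyl member's reaction run forwards and the vinyl member's run backwards.

The vinyl member's reaction energy shifts by -2.9 kcal/mol between B3LYP-D3(BJ)/def2-SVP and ωB97M-V/def2-TZVP; the methyl member's shifts by -3.2 kcal/mol: the difference goes from -1.0 kcal/mol to -1.3 kcal/mol, a change of 0.3 kcal/mol.

Within the class (490 counted pairs from 505 reactions), this change of level shifts a reaction energy by 2.9 kcal/mol and the difference within a pair by 0.4 kcal/mol, median sizes; in eight pairs out of ten the difference changes by at most 0.9 kcal/mol; ranking is possible at B3LYP-D3(BJ)/def2-SVP for 350 pairs: at ωB97M-V/def2-TZVP the ranking comes out the same in 297, opposite in 3, too close to call in 50; this pair was itself counted.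

Looking ahead to the next pair of this class, take the difference as it stands at B3LYP-D3(BJ)/def2-SVP and use that value at ωB97M-V/def2-TZVP: eight pairs out of ten stay within 0.9 kcal/mol; in 297 of the 350 ranked pairs the lower member stays the same; for a single reaction energy the median shift is 2.9 kcal/mol, two times the difference's 0.4 kcal/mol or more; the counts compare one setting with the other and give no verdict on either level.

The rule, applied to this pair, misses by 0.3 kcal/mol, within the 0.9 kcal/mol allowed; and a ranking is possible at ωB97M-V/def2-TZVP (the methyl member lower) but not at B3LYP-D3(BJ)/def2-SVP.

How often such an estimate holds was counted on some computed cases of the class; for further cases it may hold less often.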